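`O=[N+]([O-])[C@@H]1[C@H](C2CC2)[C@@H:1]2[CH:9]=[CH:7][C@H:3]1[C:5](=O)[O:4]2`

Two ring carbons carry the bridge. C1 bears O4 and C3 bears the carbonyl carbon C5, so the ester group spans the ring from C1 to C3. C1 is also bonded to C9, C3 is bonded to C7, and C7-C9 is a double bond. On the remaining side, the ring carbon next to C1 carries a cyclopropyl group and the ring carbon next to C3 carries a nitro group.

What does the step do? It is drawn as `O=[N+]([O-])[C@@H]1[C@H](C2CC2)[C@@H:1]2[CH:9]=[CH:7][C@H:3]1[C:5](=O)[O:4]2>>O=[C:5]=[O:4].O=[N+]([O-])[C@@H]1[C@H](C2CC2)[CH:1]=[CH:9][CH:7]=[CH:3]1`. C3-C5 and C1-O4 break, and O4-C5 rises to a double bond in carbon dioxide. In the ring, C3-C7 and C9-C1 each rise to a double bond, and C7-C9 drops to a single bond. The step drawn here, read from left to right, is a retro-Diels-Alder loss of carbon dioxide from the bicyclic adduct of a 2-pyrone and an alkene.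

What should the balance of the step be? The forecaster reasoned that stable carbon dioxide and a new conjugated diene would pull the reaction forward. It argued that two sigma bonds would be lost against two new pi bonds. It thought that this would trim the gain in electronic energy. The forecaster expected a reaction that releases energy on balance.

What should the climb cost? The forecaster expected the cost to come from two sigma bonds stretching at once. It reasoned that a mere diene would offer nothing to lower that cost. It thought that opening the tight bicyclic framework would help somewhat. It judged the nitro and cyclopropyl groups too remote from the breaking bonds to change the barrier much.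

How high is the climb? Energies are given in electronic energy at ωB97M-V/def2-TZVP//B3LYP-D3(BJ)/def2-SVP in the gas phase, unless something else is named, and a barrier is counted from the reactant at its lowest located minimum. The calculation places the saddle point at a barrier in electronic energy above the reactant at its lowest located minimum at ωB97M-V/def2-TZVP//B3LYP-D3(BJ)/def2-SVP in the gas phase that comes to 37.6 kcal/mol. The blind forecast of 32.0 kcal/mol for the barrier in electronic energy above the reactant at its lowest located minimum at ωB97M-V/def2-TZVP//B3LYP-D3(BJ)/def2-SVP in the gas phase lies 5.6 kcal/mol under the calculated value.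

What does that barrier become in other kinds of energy? Zero-point energy brings a barrier in electronic energy with zero-point energy above the reactant at its lowest located minimum at ωB97M-V/def2-TZVP//B3LYP-D3(BJ)/def2-SVP in the gas phase that comes to 35.1 kcal/mol. The enthalpy of activation is the heat taken up in passing from the reactant to the saddle point at constant pressure. Its value appears as a barrier in enthalpy above the reactant at its lowest located minimum at ωB97M-V/def2-TZVP//B3LYP-D3(BJ)/def2-SVP in the gas phase that comes to 35.5 kcal/mol. Free energy gives a barrier in free energy (harmonic, 1 atm) above the reactant at its lowest located minimum at ωB97M-V/def2-TZVP//B3LYP-D3(BJ)/def2-SVP in the gas phase that comes to 34.5 kcal/mol. The low-mode treatment gives a barrier in free energy (low modes after Grimme, 1 atm) above the reactant at its lowest located minimum at ωB97M-V/def2-TZVP//B3LYP-D3(BJ)/def2-SVP in the gas phase that comes to 34.6 kcal/mol. The standard state enters with a barrier in free energy (harmonic, 1 M) above the reactant at its lowest located minimum at ωB97M-V/def2-TZVP//B3LYP-D3(BJ)/def2-SVP in the gas phase that comes to 34.5 kcal/mol. Both changes at once bring a barrier in free energy (low modes after Grimme, 1 M) above the reactant at its lowest located minimum at ωB97M-V/def2-TZVP//B3LYP-D3(BJ)/def2-SVP in the gas phase that comes to 34.6 kcal/mol.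

And on the same geometries at other levels? With the saddle point and the minima on both sides kept as optimised at B3LYP-D3(BJ)/def2-SVP, the barrier in electronic energy above the reactant at its lowest located minimum in the gas phase comes to 30.7 kcal/mol at B3LYP-D3(BJ)/def2-SVP, 30.0 kcal/mol at B3LYP/6-31G(d), 37.6 kcal/mol at M06-2X/6-311+G(d,p) and 37.6 kcal/mol at ωB97M-V/def2-TZVP. For the first comparison, set against B3LYP-D3(BJ)/def2-SVP, B3LYP/6-31G(d)//B3LYP-D3(BJ)/def2-SVP moves the barrier, counted from the reactant at its lowest located minimum, by 0.7 kcal/mol, which counts as about the same, both in electronic energy in the gas phase. For the second, set against B3LYP-D3(BJ)/def2-SVP, M06-2X/6-311+G(d,p)//B3LYP-D3(BJ)/def2-SVP raises the barrier, counted from the reactant at its lowest located minimum, by 6.9 kcal/mol, both in electronic energy in the gas phase.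

Where does the step lead? The path closes on a -6.0 kcal/mol reaction energy in electronic energy between the minima at the two ends of the path at ωB97M-V/def2-TZVP//B3LYP-D3(BJ)/def2-SVP in the gas phase. The same two minima show a -8.6 kcal/mol reaction energy in electronic energy between the minima at the two ends of the path at B3LYP-D3(BJ)/def2-SVP in the gas phase. The separate molecules show a -3.7 kcal/mol reaction energy in electronic energy between the separate, relaxed molecules of the two sides at ωB97M-V/def2-TZVP//B3LYP-D3(BJ)/def2-SVP in the gas phase. The blind forecast of -15.0 kcal/mol for the reaction energy in electronic energy between the separate, relaxed molecules of the two sides at ωB97M-V/def2-TZVP//B3LYP-D3(BJ)/def2-SVP in the gas phase lies 11.3 kcal/mol under the calculated value.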